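In `CNC(C)[CH:7]=[O:5].[H][H]>>CNC(C)[CH2:7][OH:5]` the bonds to make are C7-Ha and O5-Hb, and the bond to break is Hb-Ha. Its class: steps of two public data sets, computed anew, in which bonds between the same elements form, break and change their order in the same pattern. Two molecules go in. One is a small amino aldehyde, built on a three-carbon chain that ends in the aldehyde carbon C7. C7 is double-bonded to O5 and carries one hydrogen of its own. O5 is bonded to C7 alone. The carbon next to C7 bears a methyl group, a hydrogen and a methylamino nitrogen, and that nitrogen holds one hydrogen and a methyl group of its own. That carbon has four different substituents, and the drawing marks no stereochemistry there. The other molecule is dihydrogen: Hb and Ha are bonded to each other and to nothing else. Neither molecule carries a formal charge. The arrow runs straight from these two molecules to the product, with no intermediate drawn. C7 takes Ha and O5 takes Hb, so the two atoms of dihydrogen end up on the two ends of the carbonyl group and the Hb-Ha bond is lost. C7-O5 drops to a single bond. At the saddle point of this step the reacting atoms form a ring of four atoms: C7, O5, Hb and Ha. The nitrogen, both methyl groups and the carbon next to C7 keep all their bonds. What is new in the product is an alcohol group at the end of the chain: C7 now bears two hydrogens, Ha among them, and O5 bears Hb. Barriers from the separated molecules, in electronic energy, in the gas phase, on geometries optimised at B3LYP-D3(BJ)/def2-SVP. At B3LYP/def2-SVP this step's barrier is 68.2 kcal/mol, at B3LYP-D3(BJ)/def2-SVP 66.2 kcal/mol: a move by -2.0 kcal/mol. Over 44 steps of the class, computed alike, that change has a median of -2.2 kcal/mol; its middle eight tenths run from -2.7 kcal/mol to -1.7 kcal/mol: this step lies inside that span. Add the class's median to a barrier at B3LYP/def2-SVP: in eight of ten or more of these steps the sum lay within 0.5 kcal/mol of the barrier at B3LYP-D3(BJ)/def2-SVP; on a next step of the class allow for as much. This step's own sum, 66.0 kcal/mol, misses its barrier at B3LYP-D3(BJ)/def2-SVP by 0.2 kcal/mol: within the allowance; without the median added the miss is 2.0 kcal/mol; this step is one of the 44 steps counted.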